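Bonds to make and break in `COc1ccc([C:6]2=[CH:7][C@H:9]3O[C@@H:2]2[CH:5]=[CH:8]3)cc1>>COc1ccc([C:6]#[CH:7])cc1.o1[cH:9][cH:8][cH:5][cH:2]1`: C9-C7 and C2-C6 break, and every other change is a change of order between atoms already bonded. As drawn, from left to right, this step is a retro-Diels-Alder loss of an alkyne from a 7-oxanorbornadiene to a furan.

The reactant is a bicycle with C2 and C9 as bridgeheads, each bearing one hydrogen. Three bridges join them. The oxygen atom is the one-atom bridge. C6 and C7 make up one two-carbon bridge, double-bonded to each other, with C6 attached to C2 and C7 attached to C9. C5 and C8 make up the other two-carbon bridge, also double-bonded, with C5 attached to C2 and C8 attached to C9. Going round the carbons alone gives a six-membered ring: C2, C6, C7, C9, C8, C5. Each two-carbon bridge also closes a five-membered ring with the oxygen.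

C6 carries the one substituent on the skeleton, a phenyl ring with a methoxy group para to C6. C7, C5 and C8 each bear one hydrogen. C2-C6 therefore joins a bridgehead to the aryl-bearing carbon, and C9-C7 joins the other bridgehead to a carbon bearing hydrogen. C2 and C9 are stereocentres in the reactant, and neither is one in the furan.

C9-C7 and C2-C6 both break in this one step, which splits the bicycle into two molecules. C6-C7 rises to a triple bond. C9-C8 and C5-C2 each rise to a double bond, and C8-C5 drops to a single bond. One product is a terminal alkyne, with the aryl group on C6 and one hydrogen on C7. The other is the furan, a newly aromatic five-membered ring of oxygen, C2, C5, C8 and C9, with one hydrogen on each of the four carbons.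

Counted from the reactant at its lowest located minimum; in this class one molecule passes through the saddle point; all at B3LYP-D3(BJ)/def2-SVP, geometries and harmonic frequencies too, as an ideal gas at 298.15 K and 1 atm. The Gibbs free energy of activation is the electronic barrier plus the changes in zero-point energy and thermal enthalpy, plus the entropy term, which is minus the temperature times the change in entropy. This reaction's barrier: 35.9 kcal/mol in electronic energy, 32.2 kcal/mol in free energy; the correction is -3.7 kcal/mol. One molecule keeps its translation and nearly all its rotation: the entropy term alone comes to -1.6 kcal/mol. 196 reactions counted for the class: a median correction of -3.8 kcal/mol, four in five between -4.4 kcal/mol and -3.0 kcal/mol; here it lies inside that range. A margin of 0.8 kcal/mol around the electronic barrier less 3.8 kcal/mol took in at least four in five of these reactions: keep it for a further reaction. For this reaction the median correction gives 32.1 kcal/mol, the computed barrier 32.2 kcal/mol: a gap of 0.1 kcal/mol, inside the margin.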